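Notes for later, starting at the reactant end, where every bond still stands as drawn on the left of the reaction: `CC(=O)/[CH:6]=[N+:1](\C)[CH2-:5].C/[CH:2]=[CH:8]\[N+](=O)[O-]>>CC(=O)[C@@H:6]1[N:1](C)[CH2:5][C@@H:8]([N+](=O)[O-])[C@H:2]1C`.

As drawn, from left to right, this step is a 1,3-dipolar cycloaddition of an azomethine ylide to an alkene.

Start with the left partner. C6 carries the carbonyl group and a double bond to N1. N1 holds a methyl group and the formal plus charge, and its third neighbour, C5, is a methylene end with the formal minus charge. So the chain C6, N1, C5 is the three-atom unit of the step, with C6 and C5 as its two ends. The other partner is the alkene: C2 carries a methyl group, C8 carries the nitro group, and C2-C8 is the double bond between them.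

On the right, the product holds a five-membered ring with a nitrogen in it. Its substituents are the carbonyl group, a methyl group and the nitro group on three ring carbons, and a methyl group on the nitrogen. Two bonds form, C6-C2 and C5-C8, and C2-C8 drops to a single bond. On the right, N1 and C5 carry no formal charge, and C6 and N1 are joined by a single bond. The transition state on this path has the exo shape, and the carbonyl group on C6 is s-cis.

Conventions for everything below: unless the sentence names something else, read every energy as electronic energy at B3LYP-D3(BJ)/def2-SVP in the gas phase and every barrier as measured from the complex of the two partners. Also, by bond order is meant the Wiberg bond order in the IAO basis, by charge the IAO charge. The path runs in one stage.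

Look at the pair C6 and C2 and the pair C5 and C8: at 24% of the stretch of the path in which the bonds change, the electronic energy at B3LYP-D3(BJ)/def2-SVP in the gas phase is 3.0 kcal/mol above the complex of the two partners, with C6-C2 at 2.43 Å (bond order 0.23), C5-C8 at 2.51 Å (0.17).

Where does the transition state lie? 34% of the stretch of the path in which the bonds change lies before the transition state. And how far have the two forming bonds come by then? The two forming bonds have made 26% of their change in bond order at the transition state, on average: by that measure (under 40% early, over 60% late) it is early; where it lies on the way, in per cent of the stretch, is another measure.

How high is the transition state? The climb comes out as a barrier that comes to 3.5 kcal/mol above the complex of the two partners, in electronic energy at B3LYP-D3(BJ)/def2-SVP in the gas phase. Beside it stands a barrier that comes to 4.6 kcal/mol above the complex of the two partners, in electronic energy at ωB97M-V/def2-TZVP//B3LYP-D3(BJ)/def2-SVP in the gas phase.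

Then back to C6-C2 and C5-C8: at 49% of the stretch of the path in which the bonds change, the electronic energy at B3LYP-D3(BJ)/def2-SVP in the gas phase is 1.6 kcal/mol above the complex of the two partners, with C6-C2 at 2.15 Å (bond order 0.49), C5-C8 at 2.21 Å (0.42).

From the point at 49% of that stretch the energy has 44.4 kcal/mol yet to fall to the minimum at the product end of the path. Overall the step has a reaction energy of -42.8 kcal/mol between the minima at the two ends of the path, in electronic energy at B3LYP-D3(BJ)/def2-SVP in the gas phase. For steps of this kind the more reliable ωB97M-V/def2-TZVP puts the reaction energy about 9 kcal/mol lower than B3LYP-D3(BJ)/def2-SVP does, which would make it about -52 kcal/mol for this step.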